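The forecaster's first thought on seeing `N/[CH:7]=[CH:8]/[CH:4]=O` was of four atoms that should all have to act at once. The drawn structures set the task. H7 sits on C7, the carbon that bears the amino group. C7 is double-bonded to C8, and C8 carries the aldehyde carbon C4. In the products, `[CH2:4]=O` and `[CH:8]#[C:7]N`, the former H7 is found on C4. So C7-H7 breaks, C4-H7 forms and C4-C8 breaks, and the reacting atoms H7, C7, C8 and C4 close a ring of four.

What did that ring mean for the height of the climb? The forecaster reasoned that a hydrogen bridging two carbons separated by a third would have no smooth passage. It thought that the amino group would push density toward C7-C8, and that the carbonyl group would accept density. The forecaster argued that the hydrogen could therefore travel with some hydridic character, and that this should ease the climb somewhat. The cost of the four-membered arrangement was expected to stay. From this the forecaster guessed its barrier.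

Where on the way would the saddle point lie? The forecaster held that the conjugation from the amine through the alkene to the carbonyl would be lost on fragmentation. It thought that the alkyne fragment would be a high-energy species. The saddle point should then look like the products, in the forecaster's view. With that went two guessed lengths: C4-C8 was expected to be much stretched, and C4-H7 was expected to be largely made.

What must be known to test this? The geometry comes to mind at once. The calculation starts from C7-H7 at 1.10 Å at the reactant end of the path and C4-C8 at 1.45 Å. At the saddle point it gives 1.25 Å for C4-H7 and 1.87 Å for C7-H7 and 1.58 Å for C4-C8 at the transition state. As a reference for the new bond, the calculation gives C4-H7 at 1.12 Å at the product end of the path.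

Lengths alone do not tell how far each bond has changed, and a measure has to be fixed: charges are IAO charges and bond orders are Wiberg bond orders in the IAO basis, at B3LYP-D3(BJ)/def2-SVP. By that measure C7-H7 stands at 84% of its change in bond order at the transition state, and C4-H7 stands at 74% of its change in bond order. How far has the carbon-carbon cleavage gone? The calculation finds that C4-C8 stands at 28% of its change in bond order. The sequence along the whole path is the next thing to ask about. Along the path C7-H7 and C4-H7 change together, and along the path C4-C8 lags behind C4-H7. The path has a single stage. On average, the three forming and breaking bonds have made 62% of their change in bond order on average at the transition state.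

Does the hydrogen carry charge as it crosses? The calculation gives 0.14 e on H7 at the reactant end of the path and 0.01 e on H7 at the transition state. For the carbon that receives it, the values are 0.24 e on C4 at the reactant end of the path and 0.12 e on C4 at the transition state.

Now the energy, which needs its convention stated: the level is ωB97M-V/def2-TZVP//B3LYP-D3(BJ)/def2-SVP in the gas phase and the energies are given in electronic energy, unless something else is named; a barrier is counted from the minimum at the reactant end of the path. Does the answer hang on the functional chosen? According to the calculation, the same saddle point gives a barrier in electronic energy above the minimum at the reactant end of the path in the gas phase of 96.7 kcal/mol at B3LYP-D3(BJ)/def2-SVP, 98.4 kcal/mol at M06-2X/def2-TZVP and 97.7 kcal/mol at ωB97M-V/def2-TZVP. The fragments at the far end stand at a reaction energy of 55.4 kcal/mol in electronic energy between the minima at the two ends of the path at ωB97M-V/def2-TZVP//B3LYP-D3(BJ)/def2-SVP in the gas phase.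

That leaves the guesses, one at a time. On the height: the blind forecast of 78.0 kcal/mol for the barrier in electronic energy above the minimum at the reactant end of the path at ωB97M-V/def2-TZVP//B3LYP-D3(BJ)/def2-SVP in the gas phase came out 19.7 kcal/mol too low. On the new bond to hydrogen: the blind forecast of 1.45 Å for C4-H7 at the transition state came out 0.20 Å too long. On the bond to the departing carbon: the forecast of 2.05 Å for C4-C8 came out 0.47 Å too long. On the place of the saddle point: the blind forecast that the transition state would be late holds: the transition state is late.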